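Which bonds have to be made and broken in `CC(C)(C)/[CH:4]=[CH:9]/[CH2:1][SiH2:5]C>>CC(C)(C)[C@@H:4]([SiH2:5]C)[CH:9]=[CH2:1]`, and what does each side look like?

Si5-C4 has to be made and Si5-C1 has to be broken. As drawn, from left to right, this step is a 1,3-silyl shift of an allylsilane. Take the left side. In the reactant, Si5 stands on the methylene carbon C1, and it also carries a methyl group and two hydrogens. C1 is joined to C9, and C9 is doubly bonded to C4, with the double bond drawn E. C4 carries one hydrogen and a tert-butyl group. Now take the right side. In the product, Si5 stands on C4, which also holds the tert-butyl group, one hydrogen and C9, and the drawing gives C4 a defined configuration as a stereocentre. C1-C9 rises to a double bond, and C9-C4 drops to a single bond. C1 is now the methylene end of a vinyl group on C4.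

The comparison is of electronic energies in the gas phase; the geometries come from B3LYP-D3(BJ)/def2-SVP and stay the same at both levels; by reaction energy is meant the difference between the reactant and the product, each at its lowest located minimum. From B3LYP/def2-SVP to B3LYP-D3(BJ)/def2-SVP this step's reaction energy goes from 7.3 kcal/mol to 4.4 kcal/mol; that is a shift of -2.9 kcal/mol. Over 227 counted steps of this class, the median shift is -2.0 kcal/mol and eight of ten fall between -2.8 kcal/mol and -0.7 kcal/mol; among those counted, this step lies under that span. For a further step in this class, the reaction energy at B3LYP-D3(BJ)/def2-SVP is estimated as the one at B3LYP/def2-SVP less 2.0 kcal/mol, give or take 1.3 kcal/mol, as far as that span reaches from the median; such a margin covers the move from one level to the other and says nothing of the error left at the second. For this step the rule yields 7.3 kcal/mol less 2.0 kcal/mol, that is 5.3 kcal/mol; at B3LYP-D3(BJ)/def2-SVP the calculation gives 4.4 kcal/mol, 0.9 kcal/mol away, inside the margin; a step beyond the span's end nearer the median can still lie inside the margin, which is the span's longer side.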